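Start with what is drawn: `CC(C)/[CH:4]=[S+:5]/[O-:8].O=C[CH:3]=[CH2:6]>>CC(C)[C@H:4]1[S:5][O:8][CH2:6][C@H:3]1C=O`. On the left, C4 carries an isopropyl group and one hydrogen and is double-bonded to S5. S5 carries O8, with a positive charge drawn on sulfur and a negative one on oxygen. In the second molecule, C3 carries the aldehyde group and C6 is a bare methylene end. On the right, C4 is joined to C3 and O8 to C6, so a five-membered ring closes, with the isopropyl group on C4 and the aldehyde group on the neighbouring C3. C4-C3 and O8-C6 are the new bonds, and C4-S5 and C3-C6 each drop to a single bond.

As drawn, from left to right, this step is a 1,3-dipolar cycloaddition of a sulfine (a thiocarbonyl oxide) to an alkene.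

As someone who makes molecules, I want to know how high the barrier is and how much that figure depends on the level behind it. The saddle point and the minima on both sides were optimised at B3LYP-D3(BJ)/def2-SVP in the gas phase. At the saddle point the reacting atoms form a ring of five atoms, and its shape is endo, with the aldehyde's carbonyl group s-trans to the reacting C3-C6 double bond. Every other level below is a single point on those geometries. How high is the barrier at the geometry's own level? What do the other levels give for this saddle point, and how large is the gap between each of them and the geometry's own level?

Energies are given in electronic energy at B3LYP-D3(BJ)/def2-SVP in the gas phase, unless something else is named, and a barrier is counted from the separated molecules. For the climb from the two molecules to the saddle point, the calculation gives a barrier of 3.4 kcal/mol in electronic energy above the separated molecules at B3LYP-D3(BJ)/def2-SVP in the gas phase. The single points start with a barrier of 13.5 kcal/mol in electronic energy above the separated molecules at B3LYP/6-31G(d)//B3LYP-D3(BJ)/def2-SVP in the gas phase. Next in the row stands a barrier of 12.6 kcal/mol in electronic energy above the separated molecules at B3LYP/def2-SVP//B3LYP-D3(BJ)/def2-SVP in the gas phase. The row goes on with a barrier of 4.3 kcal/mol in electronic energy above the separated molecules at B3LYP-D3(BJ)/6-31G(d)//B3LYP-D3(BJ)/def2-SVP in the gas phase. Then comes a barrier of 13.3 kcal/mol in electronic energy above the separated molecules at B3LYP-D3(BJ)/def2-TZVP//B3LYP-D3(BJ)/def2-SVP in the gas phase. The row closes with a barrier of 11.6 kcal/mol in electronic energy above the separated molecules at PBE0-D3(BJ)/def2-TZVP//B3LYP-D3(BJ)/def2-SVP in the gas phase.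

With two new bonds in the ring, what does each level say of the whole step? The optimised minima carry a reaction energy of -40.3 kcal/mol in electronic energy between the separate, relaxed molecules of the two sides at B3LYP-D3(BJ)/def2-SVP in the gas phase. The single points begin with a reaction energy of -30.0 kcal/mol in electronic energy between the separate, relaxed molecules of the two sides at B3LYP/6-31G(d)//B3LYP-D3(BJ)/def2-SVP in the gas phase. Next stands a reaction energy of -31.6 kcal/mol in electronic energy between the separate, relaxed molecules of the two sides at B3LYP/def2-SVP//B3LYP-D3(BJ)/def2-SVP in the gas phase. The row continues with a reaction energy of -38.8 kcal/mol in electronic energy between the separate, relaxed molecules of the two sides at B3LYP-D3(BJ)/6-31G(d)//B3LYP-D3(BJ)/def2-SVP in the gas phase. After it comes a reaction energy of -21.7 kcal/mol in electronic energy between the separate, relaxed molecules of the two sides at B3LYP-D3(BJ)/def2-TZVP//B3LYP-D3(BJ)/def2-SVP in the gas phase. It closes with a reaction energy of -30.7 kcal/mol in electronic energy between the separate, relaxed molecules of the two sides at PBE0-D3(BJ)/def2-TZVP//B3LYP-D3(BJ)/def2-SVP in the gas phase.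

That leaves the gap between each single point and the geometry's own level, in the same order. For the first of them, set against B3LYP-D3(BJ)/def2-SVP, B3LYP/6-31G(d)//B3LYP-D3(BJ)/def2-SVP raises the barrier, counted from the separated molecules, by 10.1 kcal/mol, both in electronic energy in the gas phase. For the second, set against B3LYP-D3(BJ)/def2-SVP, B3LYP/def2-SVP//B3LYP-D3(BJ)/def2-SVP raises the barrier, counted from the separated molecules, by 9.2 kcal/mol, both in electronic energy in the gas phase. For the third, set against B3LYP-D3(BJ)/def2-SVP, B3LYP-D3(BJ)/6-31G(d)//B3LYP-D3(BJ)/def2-SVP moves the barrier, counted from the separated molecules, by 0.9 kcal/mol, which counts as about the same, both in electronic energy in the gas phase. For the fourth, set against B3LYP-D3(BJ)/def2-SVP, B3LYP-D3(BJ)/def2-TZVP//B3LYP-D3(BJ)/def2-SVP raises the barrier, counted from the separated molecules, by 9.9 kcal/mol, both in electronic energy in the gas phase. And for the last, set against B3LYP-D3(BJ)/def2-SVP, PBE0-D3(BJ)/def2-TZVP//B3LYP-D3(BJ)/def2-SVP raises the barrier, counted from the separated molecules, by 8.2 kcal/mol, both in electronic energy in the gas phase.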